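Start with the groups on the reacting atoms in `Clc1ccccc1[C@@H:4]([CH:3]=[CH2:6])[O:9][C:7]#[N:8]>>Clc1ccccc1/[CH:4]=[CH:3]/[CH2:6][N:8]=[C:7]=[O:9]`: on the left, C4 carries one hydrogen, a benzene ring with chlorine ortho to C4, the vinyl group of C3 and C6, and the oxygen O9. As drawn, from left to right, this step is a [3,3]-sigmatropic rearrangement of an allylic cyanate or thiocyanate to an isocyanate or isothiocyanate. The reactant is drawn as a single enantiomer, with C4 as its stereocentre. O9 carries the cyano group, in which C7 is triple-bonded to N8, and C6 is the methylene end of the vinyl group, with two hydrogens. The O9-C4 bond breaks and the N8-C6 bond forms. C3-C6 drops to a single bond and C4-C3 rises to a double bond. C7-O9 rises to a double bond, and N8-C7 goes from a triple bond to a double bond. The new double bond between C4 and C3 is drawn trans. The product, an open-chain isocyanate, has no stereocentre. The zero of every barrier is the reactant at its lowest located minimum; one level serves throughout, B3LYP-D3(BJ)/def2-SVP, and the energies are electronic; the structures are the gas-phase ones throughout, and a solvent model is laid on them in single-point calculations. In a conductor-like polarizable continuum model of acetonitrile this step's barrier is 7.0 kcal/mol; in the SMD (solvation model based on density) continuum model of acetonitrile it is 6.3 kcal/mol, a shift of -0.7 kcal/mol with the change of model. Looking at all 384 counted steps of this class, the median shift of the barrier is -0.7 kcal/mol; eight of ten lie between -1.3 kcal/mol and -0.3 kcal/mol; this step is one of the counted; it lies within that span. Turning to a further step of this class, the class's rule gives that step's barrier in the SMD model of acetonitrile as the one in the conductor-like model of acetonitrile less 0.7 kcal/mol, in most cases within 0.6 kcal/mol, the farthest that the span runs from its median; the margin tells how well the one model's barrier can stand in for the other's, nothing on either model's accuracy; at 0.6 kcal/mol the margin is over half of the median's 0.7 kcal/mol: the rule says which way the barrier shifts rather than how far. For the step at hand, 7.0 kcal/mol less 0.7 kcal/mol gives 6.3 kcal/mol, the very value computed in the SMD model of acetonitrile, to the tenth; the barrier in the conductor-like model of acetonitrile, left as it is, lies 0.7 kcal/mol from the value computed in the SMD model of acetonitrile.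

How often such an estimate holds was counted on some computed cases of the class; for further cases it may hold less often.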